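What barrier and what transition state belong to the step `COC[C@H:4]1[CH:5]=[CH:6][CH2:7]1>>COC/[CH:4]=[CH:5]\[CH:6]=[CH2:7]`?

The forecaster reasoned from the drawn cis diene that the carbon bearing the methoxymethyl group would have to rotate inward as the ring opens. The step drawn here, read from left to right, is an electrocyclic ring opening of a cyclobutene. The drawn reactant has a ring of four carbons, C4, C5, C6 and C7, with the double bond between C5 and C6 and the methoxymethyl group on C4. C4-C7 breaks in this step, C4-C5 and C6-C7 each rise to a double bond, and C5-C6 drops to a single bond. The methoxymethyl group stays on C4, and C7 ends as the methylene end of the diene.

The forecaster judged that the inward rotation would cost energy and would add to the barrier of an unsubstituted ring. The forecaster expected the saddle point to come with C4-C7 only moderately stretched. It reasoned that delocalization over the four-carbon chain would already be replacing the overlap across C4-C7. It expected that distance to lie well beyond a normal single bond and well short of the separation in the open diene. The forecaster argued that the passage from a ring to a conjugated diene would be strongly exothermic. It concluded that the transition state should sit on the early side, with the ring partly opened and the carbons only beginning to rotate toward planarity.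

Now to the calculation. Unless the sentence names something else, read every energy as electronic energy at B3LYP-D3(BJ)/def2-SVP in the gas phase and every barrier as measured from the reactant at its lowest located minimum. The path runs in one stage. For the ring opening, the calculation gives a barrier of 36.1 kcal/mol at B3LYP-D3(BJ)/def2-SVP in the gas phase, in electronic energy, above the reactant at its lowest located minimum. The blind forecast of 35.0 kcal/mol for the barrier in electronic energy above the reactant at its lowest located minimum at B3LYP-D3(BJ)/def2-SVP in the gas phase proved 1.1 kcal/mol too low, which counts as a hit. The whole step, from ring to open chain, carries a reaction energy of -11.0 kcal/mol at B3LYP-D3(BJ)/def2-SVP in the gas phase, in electronic energy, between the reactant and the product, each at its lowest located minimum.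

The next question is how far the two ends of the breaking bond have moved apart at the saddle point. The optimised reactant has C4-C7 at 1.57 Å at the reactant end of the path, and the saddle point has C4-C7 at 2.17 Å at the transition state. The forecast of 2.15 Å for C4-C7 proved 0.02 Å too short, which counts as a hit.

Two terms come next: by bond order is meant the Wiberg bond order in the IAO basis, by charge the IAO charge. On the ring carbon bearing the substituent, the calculation sets a charge of -0.11 e on C4 at the reactant end of the path beside a charge of -0.11 e on C4 at the transition state. At the methylene end, the path runs from a charge of -0.24 e on C7 at the reactant end of the path to a charge of -0.26 e on C7 at the transition state.

The bonds of the four-carbon framework answer the last question, the look of the transition state. The saddle point itself shows C4-C7 with a bond order of 0.58. On the outer bonds of the chain the structure has C4-C5 with a bond order of 1.34 and C6-C7 with a bond order of 1.37. The middle of the chain has C5-C6 with a bond order of 1.58. C4-C7 has made 45% of its change in bond order. As for the position of the saddle point on the path, the blind forecast that the transition state would be early does not hold: the saddle point is central.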